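`c1(noc(n1)-c1cc(c(-c2ccccc2)cc1)F)-c1ccc(CNC2C[C:8](C2)C(=O)O)cc1.c1(ccccc1)S(=O)([CH:3]=[CH2:6])=O`

Notes to self, bonds in this step: C8-C6 and C6-C3, labels as in `c1(noc(n1)-c1cc(c(-c2ccccc2)cc1)F)-c1ccc(CNC2C[C:8](C2)C(=O)O)cc1.c1(ccccc1)S(=O)([CH:3]=[CH2:6])=O>>c1(ccc(cc1)-c1nc(on1)-c1cc(F)c(cc1)-c1ccccc1)CN[C@H]1C[C@@:8]([CH2:6][CH:3]S(=O)(=O)c2ccccc2)(C(=O)O)C1`. C8-C6 is the one new bond, and nothing breaks as drawn. C6-C3 drops to a single bond.

On the left, the substrate has a four-membered carbon ring. C8 is a member of that ring, carries the carboxylic acid group and is drawn with three bonds. In the phenyl vinyl sulfone, C3 bears the sulfur of the phenylsulfonyl group, and C6 is the methylene end. On the right, C8 has four bonds, while C3 is the carbon drawn with three. The step is an attack of a carbon radical on an alkene bearing an acceptor group.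

Open questions for myself: how close do C8 and C6 get at the saddle point, and how much has the double bond between C6 and C3 stretched there? Take the double bond on its own: the computation gives C6-C3 of length 1.32 Å at the start of the path. The new bond comes in at a C8-C6 distance of 2.19 Å in the transition state, next to a C6-C3 distance of 1.36 Å in the transition state. Then come a C8-C6 distance of 1.55 Å at the end of the path and a C6-C3 distance of 1.48 Å at the end of the path.

Now the energies. Here, the zero is the complex of the two partners, with gas-phase free energy (low modes after Grimme, at 298 K and 1 atm). Both energies and geometries stem from OrbMol v2 (a neural network potential). How high is the step? The addition of C8 to C6 carries a 10.6 kcal/mol barrier. And where does the step end? The calculation gives it a -13.0 kcal/mol reaction energy, from the first minimum to the last. The start is one located arrangement of the partners, in one conformer, which need not be the lowest. The potential imitates ωB97M-V in def2-TZVPD.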